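Look at the two bonds at stake in `C/[CH:7]=[CH:3]/[CH2:5][O:4]/[CH:9]=[CH:6]/[N+](=O)[O-]>>C[C@@H:7]([CH:3]=[CH2:5])[C@@H:6]([N+](=O)[O-])[CH:9]=[O:4]`: C6-C7 has to be made and O4-C5 has to be broken. Where do these atoms stand in the reactant? Read the chain from the methyl end. The methyl group sits on C7, C7 is double-bonded to C3, C3 carries the methylene carbon C5, and C5 is bonded to the ether oxygen O4. From O4 the chain runs on to C9, C9 is double-bonded to C6, and C6 carries the nitro group. So C6 and C7 are the two ends of a chain of six atoms, and O4-C5 is the middle bond of that chain.

What happens to the two double bonds when the ends join and the middle opens? Take the oxygen side. O4 loses C5 and keeps C9 as its only neighbour, so C9-O4 rises to a double bond. C6 takes C7 as a new partner, so C6-C9 drops to a single bond. Now the other side. C5 has lost O4, so C5-C3 rises to a double bond, and C7 has taken C6, so C3-C7 drops to a single bond.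

What do you get? Read it off `[CH2:5]=[CH:3][C@H:7](C)[C@H:6]([CH:9]=[O:4])[N+](=O)[O-]`: C9 is now an aldehyde carbon with O4 as its oxygen, C6 still carries the nitro group and is bonded to C7, and C7 carries the methyl group and a vinyl group made of C3 and C5. Both C6 and C7 are stereocentres as drawn. Does the molecule fall apart when O4-C5 breaks? The product is one molecule, held by the new C6-C7 bond.

And the shape of the transition state? At the saddle point the reacting atoms form a ring of six atoms, and that ring is a chair.

No structure was relaxed in a solvent: each number there rests on single points at the gas-phase geometries and is set against the gas phase; energies are electronic, at B3LYP-D3(BJ)/def2-SVP, the barrier counted from the minimum at the reactant end of the path; 0.5 kcal/mol or less counts as about the same. For this step the calculation finds a barrier of 24.6 kcal/mol in the gas phase. In the conductor-like model acetonitrile lowers the barrier by 1.2 kcal/mol and toluene lowers it by 0.7 kcal/mol. In SMD acetonitrile lowers the barrier by 0.9 kcal/mol and toluene leaves it unchanged to the tenth of a kcal/mol: the second counts as about the same as in the gas phase. Between the conductor-like model and SMD the barrier differs most for toluene: by 0.7 kcal/mol, SMD's being the higher. By charge is meant the IAO charge. The labelled atoms are C7, C3, C5, O4, C9 and C6 as drawn, and at them C6-C7 forms, O4-C5 breaks, C9-O4 rises to a double bond, C5-C3 rises to a double bond, C6-C9 drops to a single bond and C3-C7 drops to a single bond. The labelled atoms bear 0.16 e more charge, whatever its sign, at the transition state than at the reactant end of the path. Take 100 steps computed alike whose labelled atoms bear over 0.10 e more charge, signs aside, at the transition state: acetonitrile in the conductor-like model lowers the barrier in 64 of them, leaves it about the same in 20 and raises it in 16; this step is among the 64 with the lower barrier; in SMD acetonitrile lowers this step's barrier.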